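Student: For `C[C:1]1(O)C[C:7]1(NN)[OH:2].[CH2:3]=[CH2:9]>>C[C:1](O)(C[C:7](NN)=[O:2])[CH2:9][CH3:3]`, how high is the barrier, and what does the transition state look like?

Tutor: The forecaster thought at once of an ene-type process with the ring bond C1-C7 in the role of the ene's carbon-carbon π bond. Partner A is `C[C:1]1(O)C[C:7]1([OH:2])NN`, which bears C1, O2, H2 and C7, and partner B is `[CH2:3]=[CH2:9]`, which bears C3 and C9. Let us read the drawing slowly. C1 carries a methyl group and a hydroxyl group. C7 carries a hydrazino group and the hydroxyl group O2-H2. A methylene group links these two carbons, and they are also bonded to each other in a three-membered ring. Across the arrow, O2-H2 breaks and C3-H2 forms. C1-C7 breaks and C1-C9 forms. C7-O2 rises to a double bond, and C9-C3 drops to a single bond. The reacting atoms form a ring of six atoms at the transition state.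

Now follow the forecaster's argument. The forecaster reasoned that opening the three-membered ring should make stretching C1-C7 cheaper. The forecaster argued that the hydrazino group on C7 should push electron density into the developing carbonyl group. The forecaster thought that the methyl and hydroxyl groups on C1 would ease its attack on C9. The forecaster judged partner B an unactivated enophile that would give the hydrogen transfer and the carbon-carbon bond formation scant electronic help. One would also expect the usual ene penalty for assembling these changes in one constrained array. The forecaster concluded that the barrier should lie above that of polar additions and below that of an ordinary ene reaction between simple alkenes. The forecaster pictured H2 between O2 and C3, with O2-H2 moderately stretched and C3-H2 still long. The forecaster inferred that the transition state should be central, since the step would be strongly exothermic yet mechanically constrained.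

Now let us turn to the calculation and take one question at a time. What kind of saddle point do we have? The optimised structure has a single imaginary frequency of 474i cm-1, and along the path the bonds change in one stage. Look next at what moves in that mode. C3-H2 makes up 61% of the stretching of the four forming and breaking bonds in the imaginary mode, and O2-H2 makes up 19% of the stretching of the four forming and breaking bonds in the imaginary mode.

Start with the bond that H2 leaves. The computed geometries have O2-H2 measuring 0.97 Å at the reactant end of the path and O2-H2 measuring 1.07 Å at the transition state. The forecast of 1.22 Å for O2-H2 came out 0.15 Å too long.

Then comes the bond that H2 is heading for. Here the geometries show C3-H2 measuring 1.10 Å at the product end of the path and C3-H2 measuring 1.62 Å at the transition state. The forecast of 1.38 Å for C3-H2 came out 0.24 Å too short.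

The two heavy-atom bonds deserve the same look. The ring bond shows C1-C7 measuring 1.54 Å at the reactant end of the path and C1-C7 measuring 2.08 Å at the transition state. The new bond to partner B shows C1-C9 measuring 1.54 Å at the product end of the path and C1-C9 measuring 2.49 Å at the transition state.

Lengths alone do not tell us how far each bond has come, so we need a second measure. By bond order is meant the Wiberg bond order in the IAO basis, by charge the IAO charge, at B3LYP-D3(BJ)/def2-SVP. The two bonds that change only their order carry C7-O2 with a bond order of 1.20 at the transition state and C9-C3 with a bond order of 1.58. For the hydrogen in transit, C3-H2 stands at 22% of its change in bond order, and O2-H2 stands at 25% of its change in bond order. At the transition state, O2-H2 and C3-H2 are about equally far along. On the carbon side, C1-C9 stands at 28% of its change in bond order at the transition state, and C1-C7 stands at 60% of its change in bond order. At the transition state, C1-C7 is further along than C1-C9. On average the four forming and breaking bonds stand at 34% of their change in bond order at the transition state. The blind forecast that the transition state would be central does not hold: the transition state is early.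

Where has the charge gone by this point? Partner A has given up 0.18 e of charge at the transition state, and partner B has taken up 0.18 e of charge at the transition state. The atom receiving H2 pairs C3 with a charge of -0.27 e at the reactant end of the path with C3 with a charge of -0.43 e at the transition state. As for the frontier orbitals, the gap from the HOMO of partner B to the LUMO of partner A at B3LYP-D3(BJ)/def2-SVP, 7.9 eV, is larger than the gap from the HOMO of partner A to the LUMO of partner B at B3LYP-D3(BJ)/def2-SVP, 6.1 eV.

That leaves the energy, which we can approach in parts. The level is M06-2X/def2-TZVP//B3LYP-D3(BJ)/def2-SVP in the gas phase and the energies are given in electronic energy, unless something else is named; a barrier is counted from the complex of the two partners. Begin with the price of reshaping each molecule. The electronic distortion energy of partner A at B3LYP-D3(BJ)/def2-SVP in the gas phase, 44.8 kcal/mol, is larger than that of partner B, 5.6 kcal/mol. Set against that price is an electronic interaction energy of -22.0 kcal/mol between the two distorted partners at the transition state at B3LYP-D3(BJ)/def2-SVP in the gas phase. The 44.8 kcal/mol of electronic energy to distort partner A, the 5.6 kcal/mol of electronic energy to distort partner B and the electronic interaction energy of -22.0 kcal/mol between them add up to the barrier of 28.4 kcal/mol in electronic energy above the separated molecules at B3LYP-D3(BJ)/def2-SVP in the gas phase. The step as a whole comes to a -65.2 kcal/mol reaction energy in electronic energy between the minima at the two ends of the path at M06-2X/def2-TZVP//B3LYP-D3(BJ)/def2-SVP in the gas phase. And so to your first question: the climb itself comes out as a barrier in electronic energy above the complex of the two partners at M06-2X/def2-TZVP//B3LYP-D3(BJ)/def2-SVP in the gas phase that comes to 40.1 kcal/mol. The blind forecast of 36.0 kcal/mol for the barrier in electronic energy above the complex of the two partners at M06-2X/def2-TZVP//B3LYP-D3(BJ)/def2-SVP in the gas phase came out 4.1 kcal/mol too low.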